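The forecaster could see the drawn structures and the bonds that change, and it could see no number of the calculation. The reaction as drawn is `Brc1ccc(/[CH:1]=[S+:2]/[O-:4])cc1.CS[CH:6]=[CH2:8]>>CS[C@@H:6]1[C@@H:1](c2ccc(Br)cc2)[S:2][O:4][CH2:8]1`. As drawn, from left to right, this step is a 1,3-dipolar cycloaddition of a sulfine (a thiocarbonyl oxide) to an alkene. Partner A is `[O-:4]/[S+:2]=[CH:1]/c1ccc(Br)cc1`, which bears C1, S2 and O4, and partner B is `[CH2:8]=[CH:6]SC`, which bears C6 and C8.

What can anyone read off these drawings? C1 carries the bromophenyl ring and is double-bonded to S2, and S2 carries O4. C6 carries the methylthio group and is double-bonded to C8. The new bonds are C1-C6 and O4-C8, and the product ring holds C1, S2, O4, C8 and C6, five atoms in all.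

Which end of each partner should attract which? The forecaster reasoned that C1 would be the electrophilic end of the dipole because the bromophenyl ring and the positive sulfur would pull density from it. It reasoned that O4 would be the electron-rich end. The forecaster pictured the vinyl sulfide as a polarized alkene whose sulfur would support partial charge on C6. It concluded that C1-C6 should be clearly the shorter of the two forming bonds at the transition state. It expected both bonds to stay stretched beyond normal lengths at that point. The forecaster judged that the step should release energy and that the transition state should therefore be early. For the barrier the forecaster reasoned from the meeting of a donor alkene with an electron-poor dipole carbon, and it expected the partial loss of aryl conjugation to add to the climb.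

Each of these claims needs its own test. How many stages does the path have? The path runs in one stage, and the saddle point has a single imaginary frequency of 484i cm-1.

What length does C1-C6 have there? The optimised structure has C1-C6 at 2.32 Å at the transition state. The forecast of 2.25 Å for C1-C6 was 0.07 Å too short, which counts as a hit. And the oxygen end of the ring? Turning to that bond, the same structure has O4-C8 at 1.99 Å. The forecast of 2.45 Å for O4-C8 was 0.46 Å too long. The guess that C1-C6 would be clearly the shorter forming bond does not hold: O4-C8 is the shorter. A length means little without its end point, and the path closes with C1-C6 at 1.56 Å at the product end of the path and O4-C8 at 1.42 Å.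

How much bonding stands behind those distances? A second measure comes in here: by bond order is meant the Wiberg bond order in the IAO basis, by charge the IAO charge, at B3LYP-D3(BJ)/def2-SVP. The saddle point carries a bond order of 0.33 for C1-C6 at the transition state and a bond order of 0.42 for O4-C8. Among the bonds inherited from the partners, the same point shows a bond order of 1.26 for C1-S2, a bond order of 1.46 for C6-C8 and a bond order of 1.09 for O4-S2. Where does that place the saddle point along the path? C1-C6 has made 34% of its change in bond order, and O4-C8 has made 43% of its change in bond order. On average the two forming bonds stand at 38% of their change in bond order. The blind forecast that the transition state would be early holds: the transition state is early.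

The remaining question is the price of reaching that point. Energies come next: barriers are counted from the complex of the two partners; unless something else is named they are given in electronic energy, in the gas phase, at ωB97M-V/def2-TZVP//B3LYP-D3(BJ)/def2-SVP. The path computed for this step runs through the exo saddle point. Which pair of frontier orbitals stands nearer? The gap from the HOMO of partner A to the LUMO of partner B at B3LYP-D3(BJ)/def2-SVP, 6.6 eV, is larger than the gap from the HOMO of partner B to the LUMO of partner A at B3LYP-D3(BJ)/def2-SVP, 3.1 eV. What does each partner pay to take up its shape? The electronic distortion energy of partner B at B3LYP-D3(BJ)/def2-SVP in the gas phase, 8.8 kcal/mol, is smaller than that of partner A, 13.7 kcal/mol. Against that payment stands an electronic interaction energy of -13.3 kcal/mol between the two distorted partners at the transition state at B3LYP-D3(BJ)/def2-SVP in the gas phase. What lies at the end of the path? Next comes a -25.5 kcal/mol reaction energy in electronic energy between the minima at the two ends of the path at ωB97M-V/def2-TZVP//B3LYP-D3(BJ)/def2-SVP in the gas phase.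

How high, then, is the climb? The calculation gives a barrier in electronic energy above the separated molecules at B3LYP-D3(BJ)/def2-SVP in the gas phase that comes to 9.3 kcal/mol. The height that settles the matter is a barrier in electronic energy above the complex of the two partners at ωB97M-V/def2-TZVP//B3LYP-D3(BJ)/def2-SVP in the gas phase that comes to 28.3 kcal/mol. The blind forecast of 15.0 kcal/mol for the barrier in electronic energy above the complex of the two partners at ωB97M-V/def2-TZVP//B3LYP-D3(BJ)/def2-SVP in the gas phase was 13.3 kcal/mol too low.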